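`CC(=O)/[CH:8]=[N+:2](/C)[O-:3].CO[C:7](C)=[CH2:4]`

Two bonds have to be made here, C8-C7 and O3-C4, and none has to be broken outright, as you can see in the reaction as drawn: `CC(=O)/[CH:8]=[N+:2](/C)[O-:3].CO[C:7](C)=[CH2:4]>>CO[C@:7]1(C)[C@H:8](C(C)=O)[N:2](C)[O:3][CH2:4]1`. The step drawn here, read from left to right, is a 1,3-dipolar cycloaddition of a nitrone to an alkene. Take the left-hand side one partner at a time. In `CC(=O)/[CH:8]=[N+:2](/C)[O-:3]`, C8 carries a hydrogen and the carbonyl group and is doubly bonded to N2. N2 bears a methyl group and a formal positive charge, and O3 bears the formal negative charge. In `CO[C:7](C)=[CH2:4]`, C7 carries a methoxy group and a methyl group, and C4 is the methylene end of the double bond. Now go to the right-hand side. C8-N2 drops to a single bond, and C7-C4 drops to a single bond, while N2-O3 is drawn single on both sides. In `CO[C@:7]1(C)[C@H:8](C(C)=O)[N:2](C)[O:3][CH2:4]1` you can count C7, C8, N2, O3 and C4 around a ring of five atoms, so the two new bonds close a ring.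

The transition state in the calculation has the reacting atoms in a ring of five. It is endo, with the methyl group on C7 as the reference group, and s-trans at the carbonyl group on C8.

You need two conventions to follow the path. Here is the one for energies: energies are given in electronic energy at B3LYP-D3(BJ)/def2-SVP in the gas phase and a barrier is counted from the complex of the two partners, unless something else is named. And for the bonds, bond orders are Wiberg bond orders in the IAO basis and charges are IAO charges.

Keep your eye on two pairs of atoms, C8 with C7 and O3 with C4. Where do they stand as the stretch opens? At 1% of the stretch of the path in which the bonds change, the electronic energy at B3LYP-D3(BJ)/def2-SVP in the gas phase is 10.1 kcal/mol above the complex of the two partners, with C8-C7 at 2.77 Å (bond order 0.04), O3-C4 at 2.45 Å (0.06).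

Where does the transition state lie? The transition state comes at 48% of the stretch of the path in which the bonds change. How high is the climb to it? The calculation has a barrier of 23.7 kcal/mol at B3LYP-D3(BJ)/def2-SVP in the gas phase, in electronic energy, above the complex of the two partners. Beside it stands a barrier of 27.1 kcal/mol at ωB97M-V/def2-TZVP//B3LYP-D3(BJ)/def2-SVP in the gas phase, in electronic energy, above the complex of the two partners. The path has a single stage.

How far on is the transition state when you judge it by bond orders? The two forming bonds have made 42% of their change in bond order at the transition state, on average: by that measure (under 40% early, over 60% late) it is central; where it lies on the way, in per cent of the stretch, is another measure.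

Now you can read the atoms C8, C7, O3 and C4 at the saddle point itself: at 48% of the stretch of the path in which the bonds change, the electronic energy at B3LYP-D3(BJ)/def2-SVP in the gas phase is 23.7 kcal/mol above the complex of the two partners, with C8-C7 at 2.28 Å (bond order 0.35), O3-C4 at 1.97 Å (0.44).

The point at 48% of that stretch is not the path's end: its energy stands 36.2 kcal/mol above the minimum at the product end of the path. The step as a whole carries a -12.5 kcal/mol reaction energy at B3LYP-D3(BJ)/def2-SVP in the gas phase, in electronic energy, between the minima at the two ends of the path.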